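Student: When someone quotes "the barrier" for fluoride displacing bromide from allyl bromide, which number do they mean?

Tutor: Let us begin with the drawing. The reaction is `[F-:2].C=C[CH2:1][Br:9]>>C=C[CH2:1][F:2].[Br-:9]`. C1 is a methylene carbon that carries Br9 and two hydrogens, and its other neighbour is a vinyl group. The partner is a bare fluoride ion, F2, with a full negative charge. F2-C1 forms and C1-Br9 breaks in the same step, and the charge ends on Br9.

Before any number, here is what a forecaster made of these structures. The forecaster reasoned that the vinyl group next to C1 could overlap with the orbital developing on that carbon and so ease the passage. It thought that the approach opposite the bromine would stay open. Bromide was expected to leave readily, since its bond to carbon was thought to be long and weak and its charge would spread over a polarizable atom. Against that, the forecaster argued that the small fluoride ion would give up stabilization by the polar medium on entering the transition state, which should push the barrier up. For the reaction energy, the forecaster judged that the new bond to fluorine should outweigh the bond to bromine by a margin that the tighter grip of the medium on fluoride would only partly offset.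

Now a convention is needed: energies are given in electronic energy at ωB97M-V/def2-TZVP//B3LYP-D3(BJ)/ma-def2-SVP (with p functions on hydrogen) in a conductor-like polarizable continuum model of acetonitrile, unless something else is named, and a barrier is counted from the separated molecules; the geometries were optimised in that medium too. For this saddle point the calculation finds a barrier in electronic energy above the separated molecules at ωB97M-V/def2-TZVP//B3LYP-D3(BJ)/ma-def2-SVP (with p functions on hydrogen) in a conductor-like polarizable continuum model of acetonitrile that comes to 6.5 kcal/mol. On that quantity, the blind forecast of 15.0 kcal/mol for the barrier in electronic energy above the separated molecules at ωB97M-V/def2-TZVP//B3LYP-D3(BJ)/ma-def2-SVP (with p functions on hydrogen) in a conductor-like polarizable continuum model of acetonitrile came out 8.5 kcal/mol too high. Across the whole step there is a -29.9 kcal/mol reaction energy in electronic energy between the separate, relaxed molecules of the two sides at ωB97M-V/def2-TZVP//B3LYP-D3(BJ)/ma-def2-SVP (with p functions on hydrogen) in a conductor-like polarizable continuum model of acetonitrile. The blind forecast of -21.0 kcal/mol for the reaction energy in electronic energy between the separate, relaxed molecules of the two sides at ωB97M-V/def2-TZVP//B3LYP-D3(BJ)/ma-def2-SVP (with p functions on hydrogen) in a conductor-like polarizable continuum model of acetonitrile came out 8.9 kcal/mol too high.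

The next question is where the count starts. The two partners form a complex on the way in, and the same saddle point then has a barrier in electronic energy above the complex of the two partners at ωB97M-V/def2-TZVP//B3LYP-D3(BJ)/ma-def2-SVP (with p functions on hydrogen) in a conductor-like polarizable continuum model of acetonitrile that comes to 11.6 kcal/mol.

Then comes the level of theory: keeping the structures of the saddle point and of the minima on both sides as B3LYP-D3(BJ)/ma-def2-SVP (with p functions on hydrogen) gave them, the barrier in electronic energy above the separated molecules in a conductor-like polarizable continuum model of acetonitrile is 8.0 kcal/mol at B3LYP-D3(BJ)/ma-def2-SVP (with p functions on hydrogen), 8.4 kcal/mol at M06-2X/def2-TZVP, 5.8 kcal/mol at PBE0-D3(BJ)/def2-TZVP, 8.3 kcal/mol at ωB97X-D/def2-TZVP and 6.5 kcal/mol at ωB97M-V/def2-TZVP.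

Last, the medium. In the least polar of the three continua, going from the gas phase to a conductor-like polarizable continuum model of dichloromethane at B3LYP-D3(BJ)/ma-def2-SVP (with p functions on hydrogen), both on the geometries optimised in a conductor-like polarizable continuum model of acetonitrile, in electronic energy, raises the barrier, counted from the separated molecules, by 26.3 kcal/mol. For the medium of the geometries, going from the gas phase to a conductor-like polarizable continuum model of acetonitrile at B3LYP-D3(BJ)/ma-def2-SVP (with p functions on hydrogen), both on the geometries optimised in a conductor-like polarizable continuum model of acetonitrile, in electronic energy, raises the barrier, counted from the separated molecules, by 28.5 kcal/mol. Finally, going from the gas phase to a conductor-like polarizable continuum model of water at B3LYP-D3(BJ)/ma-def2-SVP (with p functions on hydrogen), both on the geometries optimised in a conductor-like polarizable continuum model of acetonitrile, in electronic energy, raises the barrier, counted from the separated molecules, by 29.0 kcal/mol.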